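The step as drawn is `c1c(ccc2[nH]c(=O)[nH]c21)/N=C/c1cc(c[c:9]c1OC[CH:7]=[CH2:4])Br>>c1(cc(c[c:9]2c1OC[C@@H:7]2[CH2:4])Br)/C=N/c1ccc2[nH]c(=O)[nH]c2c1`. On the left, C9 is the aryl carbon that carries the radical and bears no hydrogen. Right beside it stands the ring carbon with the ether oxygen, and that oxygen is tied through a methylene group to C7. C7 holds a double bond to C4, the terminal methylene of the allyl group. The bromine stands on a ring carbon separated from C9 by one other ring carbon. On the far side of the oxygen-bearing carbon sits the imine, which links this ring to the bicyclic urea.

Which bonds change? C7-C9 forms, and no bond breaks. The new bond joins the aryl carbon to the inner carbon of the allyl group, leaving C4 outside the new ring. C4-C7 drops to a single bond, and in the product C4 is a methylene end carrying the radical. In kind, the step is a five-membered ring closure by an aryl radical onto an allyl group.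

How near do C7 and C9 stand at the transition state? What does C4-C7 look like in that same structure? How high is the barrier, and where does the product lie in energy?

In the saddle-point structure the computation returns a C7-C9 distance of 2.31 Å at the saddle point, against C7-C9 measuring 1.52 Å at the end of the path. For the other bond, the optimised structures have a C4-C7 distance of 1.32 Å at the start of the path, C4-C7 measuring 1.34 Å at the saddle and C4-C7 measuring 1.49 Å at the product end of the path.

Now the energies: gas-phase free energy (Grimme's treatment of low modes, at 298 K and 1 atm) is meant, measured from the minimum on the reactant side. Both geometries and energies were produced by a neural network potential named OrbMol v2. Ring closure at C7 faces a 4.1 kcal/mol barrier. For the whole step the computation returns a reaction energy that comes to -32.6 kcal/mol between the path's two minima. The barrier comes from a single initial conformer. The potential was fitted to ωB97M-V with def2-TZVPD.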